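What can be read off the drawing before any number is asked for? The reactant `CC(CO)[CH2:8][OH:5]` is a small diol. C8 is a carbinol carbon: it bears the hydrogen H8 and the hydroxyl oxygen O5, and O5 in turn bears H5. The carbon next to C8 bears a methyl group and a hydroxymethyl group. With labels the step is `CC(CO)[CH2:8][OH:5]>>C[C@@H](CO)[CH:8]=[O:5].[H][H]`. Four bonds are involved. C8-H8 breaks. O5-H5 breaks. H8-H5 forms, which gives the product `[H][H]`. C8-O5 rises to a double bond, which gives the aldehyde `C[C@H]([CH:8]=[O:5])CO`. The reacting atoms C8, H8, H5 and O5 make a ring of four atoms at the transition state.

What would one say from the structures alone? The forecaster reasoned that the methyl and hydroxymethyl groups are spectators and that the second hydroxyl group could not relay the proton. The step should then be a bare, unassisted loss of dihydrogen through a four-membered arrangement in which two strong bonds give way, and the forecaster expected a very demanding climb. The forecaster pictured H8 as hydridic and H5 as protonic, with the new bond forming as the hydride departs toward the proton. It reasoned that C8 must rehybridize and that H8 must migrate across, so C8-H8 should change before H8-H5. The forecaster thought the transition state should sit midway. Since both hydrogen movements are coupled through the same ring, the forecaster expected a single stage.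

Before any of this can be checked, what do the quantities mean? On the convention, energies are given in electronic energy at B3LYP-D3(BJ)/def2-SVP in the gas phase, unless something else is named, and a barrier is counted from the minimum at the reactant end of the path. As for the bonds, bond orders are Wiberg bond orders in the IAO basis.

Where on the path is the top? The calculation finds that the transition state comes at 43% of the stretch of the path in which the bonds change. What do the three bonds to hydrogen look like just past it? The calculation gives a point there: at 47% of the stretch of the path in which the bonds change the electronic energy at B3LYP-D3(BJ)/def2-SVP in the gas phase is 84.4 kcal/mol above the minimum at the reactant end of the path, with H8-H5 at 0.96 Å (bond order 0.33), C8-H8 at 1.50 Å (0.32), O5-H5 at 1.43 Å (0.13). On the position: the blind forecast that the transition state would be central holds: judged by how far the bond changes have come, the transition state is central.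

Which of the bonds is where at the top? The calculation says that at the transition state, H8-H5 is less advanced than C8-H8, and that at the transition state, O5-H5 is further along than H8-H5. Where does each bond pass the middle of its own change? For the two bonds that break, O5-H5 reaches half of its change at 29% of the stretch of the path in which the bonds change, and C8-H8 reaches half of its change at 38% of that stretch. For the bond that forms, H8-H5 reaches half of its change at 57% of that stretch. On the sequence: the blind forecast that C8-H8 would change before H8-H5 along the path has the numbers leaning in its favor: they put C8-H8 ahead, though not by enough on every measure for a firm call. On the shape of the path: the forecast that the path would run in one stage holds: along the path the bonds change in one stage.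

What is left to look at toward the product end? The distance between the two hydrogens, and their distances from C8 and O5. The calculation gives that at 95% of the stretch of the path in which the bonds change the electronic energy at B3LYP-D3(BJ)/def2-SVP in the gas phase is 45.9 kcal/mol above the minimum at the reactant end of the path, with H8-H5 at 0.77 Å (bond order 0.85), C8-H8 at 1.91 Å (0.03), O5-H5 at 1.91 Å (0.00).

How high is the climb? The calculation gives an 84.9 kcal/mol barrier in electronic energy above the minimum at the reactant end of the path at B3LYP-D3(BJ)/def2-SVP in the gas phase. On the same geometry the second method gives an 87.3 kcal/mol barrier in electronic energy above the minimum at the reactant end of the path at ωB97M-V/def2-TZVP//B3LYP-D3(BJ)/def2-SVP in the gas phase. On the height: the blind forecast of 86.0 kcal/mol for the barrier in electronic energy above the minimum at the reactant end of the path at B3LYP-D3(BJ)/def2-SVP in the gas phase came out 1.1 kcal/mol too high, which counts as a hit.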